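`C[C:3]1=[C:1](c2ccc(C#N)cc2)[C@H:9]2CC[C@@H:6]1[C:2]2=[O:8]`

We begin with C9-C2 and C6-C2, the two bonds that have to break in `C[C:3]1=[C:1](c2ccc(C#N)cc2)[C@H:9]2CC[C@@H:6]1[C:2]2=[O:8]>>C[C:3]1=[CH:6]CC[CH:9]=[C:1]1c1ccc(C#N)cc1.[C-:2]#[O+:8]`. Let us look at the left side of the board. C2 carries O8 and spans C9 and C6 of a six-membered ring, C1 bears the cyanophenyl group, and C3 bears the methyl group. On the right, C2 and O8 leave as carbon monoxide. In the ring, C1-C3 drops to a single bond, and C9-C1 and C3-C6 each rise to a double bond, while outside it C2-O8 rises to a triple bond.

The step drawn here, read from left to right, is a cheletropic loss of carbon monoxide from a cyclic ketone to a diene.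

Now, what do we mean when we say "the barrier" of this step? How high is the saddle point? Which number do we get for each kind of energy, for each level, for each medium?

We need a convention on the board: unless something else is named, an energy here is an electronic energy at ωB97M-V/def2-TZVP on geometries from B3LYP-D3(BJ)/def2-SVP in the gas phase, and a barrier is counted from the reactant at its lowest located minimum. On that footing, the calculation finds a barrier in electronic energy above the reactant at its lowest located minimum at ωB97M-V/def2-TZVP//B3LYP-D3(BJ)/def2-SVP in the gas phase that comes to 39.1 kcal/mol.

Let us walk through the kinds of energy, one at a time. The first stop is a barrier in electronic energy with zero-point energy above the reactant at its lowest located minimum at ωB97M-V/def2-TZVP//B3LYP-D3(BJ)/def2-SVP in the gas phase that comes to 36.5 kcal/mol. The next stop is a barrier in enthalpy above the reactant at its lowest located minimum at ωB97M-V/def2-TZVP//B3LYP-D3(BJ)/def2-SVP in the gas phase that comes to 36.9 kcal/mol.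

The quantity that enters the rate constant in transition-state theory is the difference between the saddle point and the reactant, each in its standard state.

Here we have a barrier in free energy (harmonic, 1 atm) above the reactant at its lowest located minimum at ωB97M-V/def2-TZVP//B3LYP-D3(BJ)/def2-SVP in the gas phase that comes to 35.7 kcal/mol. With the low modes treated after Grimme, we write down a barrier in free energy (low modes after Grimme, 1 atm) above the reactant at its lowest located minimum at ωB97M-V/def2-TZVP//B3LYP-D3(BJ)/def2-SVP in the gas phase that comes to 35.9 kcal/mol. The change of standard state brings us to a barrier in free energy (harmonic, 1 M) above the reactant at its lowest located minimum at ωB97M-V/def2-TZVP//B3LYP-D3(BJ)/def2-SVP in the gas phase that comes to 35.7 kcal/mol. Both treatments at once leave us with a barrier in free energy (low modes after Grimme, 1 M) above the reactant at its lowest located minimum at ωB97M-V/def2-TZVP//B3LYP-D3(BJ)/def2-SVP in the gas phase that comes to 35.9 kcal/mol.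

We can take the same walk at the level of the geometries. There, going from electronic energy to electronic energy with zero-point energy at B3LYP-D3(BJ)/def2-SVP in the gas phase lowers the barrier, counted from the reactant at its lowest located minimum, by 2.6 kcal/mol. Going from electronic energy to enthalpy at B3LYP-D3(BJ)/def2-SVP in the gas phase lowers the barrier, counted from the reactant at its lowest located minimum, by 2.2 kcal/mol. At the end of that walk, going from electronic energy to free energy (low modes after Grimme, 1 M) at B3LYP-D3(BJ)/def2-SVP in the gas phase lowers the barrier, counted from the reactant at its lowest located minimum, by 3.2 kcal/mol.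

Now we hold the structures still and change the method. With the saddle point and the minima on both sides kept as optimised at B3LYP-D3(BJ)/def2-SVP, the barrier in electronic energy above the reactant at its lowest located minimum in the gas phase comes to 36.2 kcal/mol at B3LYP-D3(BJ)/def2-SVP, 35.9 kcal/mol at B3LYP/6-31G(d), 36.6 kcal/mol at M06-2X/6-311+G(d,p), 40.4 kcal/mol at PBE0-D3(BJ)/def2-TZVP and 39.1 kcal/mol at ωB97M-V/def2-TZVP.

Each of these can also be read against the level of the geometries. For the first pair, in electronic energy in the gas phase, the change from B3LYP-D3(BJ)/def2-SVP to B3LYP/6-31G(d)//B3LYP-D3(BJ)/def2-SVP moves the barrier, counted from the reactant at its lowest located minimum, by 0.3 kcal/mol, which counts as about the same. For the second, in electronic energy in the gas phase, the change from B3LYP-D3(BJ)/def2-SVP to M06-2X/6-311+G(d,p)//B3LYP-D3(BJ)/def2-SVP moves the barrier, counted from the reactant at its lowest located minimum, by 0.4 kcal/mol, which counts as about the same. For the third, in electronic energy in the gas phase, the change from B3LYP-D3(BJ)/def2-SVP to PBE0-D3(BJ)/def2-TZVP//B3LYP-D3(BJ)/def2-SVP raises the barrier, counted from the reactant at its lowest located minimum, by 4.2 kcal/mol.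

Last on the board come the continuum media. For the first solvent, going from the gas phase to a conductor-like polarizable continuum model of toluene at B3LYP-D3(BJ)/def2-SVP, in electronic energy, raises the barrier, counted from the reactant at its lowest located minimum, by 1.2 kcal/mol, and going from the gas phase to the SMD (solvation model based on density) continuum model of toluene at B3LYP-D3(BJ)/def2-SVP, in electronic energy, raises the barrier, counted from the reactant at its lowest located minimum, by 2.4 kcal/mol. For the second, going from the gas phase to a conductor-like polarizable continuum model of acetonitrile at B3LYP-D3(BJ)/def2-SVP, in electronic energy, raises the barrier, counted from the reactant at its lowest located minimum, by 2.3 kcal/mol, and going from the gas phase to the SMD (solvation model based on density) continuum model of acetonitrile at B3LYP-D3(BJ)/def2-SVP, in electronic energy, raises the barrier, counted from the reactant at its lowest located minimum, by 3.4 kcal/mol.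

Where does the step lead?

The optimised minima show a reaction energy of 7.0 kcal/mol in electronic energy between the minima at the two ends of the path at ωB97M-V/def2-TZVP//B3LYP-D3(BJ)/def2-SVP in the gas phase.

The same minima show a reaction energy of 9.5 kcal/mol in electronic energy between the minima at the two ends of the path at B3LYP-D3(BJ)/def2-SVP in the gas phase.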